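Read from the structures as drawn, `COc1ccccc1[SiH2:8][CH2:6][C:7]#[N:1]` and `[N:1]#[C:7][CH2:6][SiH2:8]C1CCCC1` share one reacting unit. In each, Si8 holds two hydrogens and the methylene carbon C6, and C6 is joined to the cyano group, in which C7 is triple-bonded to N1. The remaining position on Si8 carries a 2-methoxyphenyl group in one member and a cyclopentyl group in the other. The two reactions are drawn as `COc1ccccc1[SiH2:8][CH2:6][C:7]#[N:1]>>COc1ccccc1[SiH2:8][N:1]=[C:7]=[CH2:6]` and `C1CCC([SiH2:8][CH2:6][C:7]#[N:1])C1>>C1CCC([SiH2:8][N:1]=[C:7]=[CH2:6])C1`. Si8-N1 forms and Si8-C6 breaks, and the product is drawn with C6, C7 and N1 in a cumulated unit of two double bonds. The one change therefore sits directly on a reacting atom, although the varied group itself is drawn with no bond made or broken.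

From the structures one would expect any difference in barrier to come from how that group affects silicon as its coordination expands at the transition state. The forecaster reasoned that a partly pentacoordinate silicon should be stabilized by an electron-withdrawing group and destabilized by a donating alkyl group. The forecaster judged an aryl group to be the stronger withdrawing partner on silicon, and it expected the cyclopentyl group to raise the barrier. The oxygen of the ortho methoxy group might also donate weakly into silicon as Si8-C6 lengthens. The forecaster expected the 2-methoxyphenyl member to have the lower barrier, and it guessed a figure for the gap between the two.

The level is ωB97M-V/def2-TZVP//B3LYP-D3(BJ)/def2-SVP in the gas phase, the energies are given in electronic energy and a barrier is counted from the minimum at the reactant end of the path, unless something else is named. The blind forecast that the 2-methoxyphenyl member would have the lower barrier does not hold: the barrier in electronic energy above the minimum at the reactant end of the path at ωB97M-V/def2-TZVP//B3LYP-D3(BJ)/def2-SVP in the gas phase for the cyclopentyl member, 51.2 kcal/mol, is lower than that for the 2-methoxyphenyl member, 54.6 kcal/mol. On the size of the difference, the blind forecast of 3.0 kcal/mol for the gap by which the 2-methoxyphenyl member would lie below the other, both barriers taken in electronic energy above the minimum at the reactant end of the path at ωB97M-V/def2-TZVP//B3LYP-D3(BJ)/def2-SVP in the gas phase, came out 6.4 kcal/mol too large. Stated from the two members directly, the barrier in electronic energy above the minimum at the reactant end of the path at ωB97M-V/def2-TZVP//B3LYP-D3(BJ)/def2-SVP in the gas phase of the cyclopentyl member lies 3.4 kcal/mol below that of the 2-methoxyphenyl member.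

What of the breaking bond Si8-C6 at the transition state? Si8-C6 at the transition state of the cyclopentyl member, 2.39 Å, is shorter than that bond at the transition state of the 2-methoxyphenyl member, 2.43 Å. And the forming bond Si8-N1? Side by side, the two structures have Si8-N1 at 2.26 Å and Si8-C6 at 2.43 Å at the transition state of the 2-methoxyphenyl member, against Si8-N1 at 2.26 Å and Si8-C6 at 2.39 Å at the transition state of the cyclopentyl member. The bond orders are of Wiberg's kind, in the IAO basis, at B3LYP-D3(BJ)/def2-SVP. The two members are about the same in the Si8-N1 distance, the mean share of their change in bond order that the two forming and breaking bonds have made and the synchronicity, all at the transition state. Within each structure, Si8-C6 is further along than Si8-N1 at the transition state of the 2-methoxyphenyl member, and at the transition state of the cyclopentyl member, Si8-C6 is further along than Si8-N1. Along the path, the transition state is central in both members.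

At the product end of the step, the reaction energy in electronic energy between the minima at the two ends of the path at ωB97M-V/def2-TZVP//B3LYP-D3(BJ)/def2-SVP in the gas phase for the 2-methoxyphenyl member, 9.4 kcal/mol, and that for the cyclopentyl member, 8.9 kcal/mol, are about the same. Two further figures close the case. One is a barrier of 57.2 kcal/mol in electronic energy above the minimum at the reactant end of the path at B3LYP-D3(BJ)/def2-SVP in the gas phase for the 2-methoxyphenyl member. The other is a barrier of 54.3 kcal/mol in electronic energy above the minimum at the reactant end of the path at B3LYP-D3(BJ)/def2-SVP in the gas phase for the cyclopentyl member.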